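The bond to be made in `C[N+:8](=[CH2:4])[C-:1](C#N)[C:7](CC#N)=[O:9]>>C[N:8]1[CH2:4][O:9][C:7](CC#N)=[C:1]1C#N` is C4-O9, and the drawing breaks none. As drawn, from left to right, this step is a ring closure of an acyl azomethine ylide to a 4-oxazoline. The reactant is an open chain with two formal charges: N8 carries the positive one and C1 the negative one. N8 bears a methyl group and has a double bond to C4, a methylene end, and a single bond to C1. C1 bears a cyano group and is joined to C7, the carbonyl carbon, whose other substituent is a methylene carrying a second cyano group. O9 is the carbonyl oxygen. C4-O9 joins the methylene end to that oxygen and closes a ring of five atoms: N8, C4, O9, C7 and C1. N8-C4 drops to a single bond. C7-O9 drops to a single bond. C1-C7 rises to a double bond. The product carries no formal charge, and N8 in it has three single bonds. Every barrier is taken from the reactant at its lowest located minimum; every structure stays as optimised in the gas phase; a solvent model changes the energy alone; all barriers rest on electronic energies from B3LYP-D3(BJ)/def2-SVP. This step's barrier stands at 10.9 kcal/mol in the gas phase and at 12.2 kcal/mol in a conductor-like polarizable continuum model of acetonitrile, a shift of +1.3 kcal/mol with the change of medium. Among the steps counted for the class, 43 in all, eight of ten shifts lie from +0.4 kcal/mol to +2.0 kcal/mol, around a median of +1.2 kcal/mol; this step is one of the counted; it lies within that span. With a further step of the class in view, to get the barrier in the conductor-like model of acetonitrile, add 1.2 kcal/mol to the one in the gas phase, plus or minus 0.8 kcal/mol, the span's greatest distance from the median; the margin takes up the spread of the shift: how near a continuum model comes to a real solvent is another matter; at 0.8 kcal/mol the margin is over half of the median's 1.2 kcal/mol: the rule says which way the barrier shifts rather than how far. With this step's own numbers the rule reads 10.9 kcal/mol plus 1.2 kcal/mol, or 12.1 kcal/mol; the barrier computed in the conductor-like model of acetonitrile is 12.2 kcal/mol; the gap, 0.1 kcal/mol, lies inside the margin; with nothing added the gap would be 1.3 kcal/mol.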